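`CO[C:2]1=[CH:8][C:4](=O)[C@H:6]1C>>CO/[C:2]([CH:8]=[C:4]=O)=[CH:6]\C`

`CC(C)[C:2]1=[CH:8][C:4](=O)[C@H:6]1C>>CC(C)/[C:2]([CH:8]=[C:4]=O)=[CH:6]\C`

Taken from left to right as drawn, the one reaction is an electrocyclic ring opening of a cyclobutenone to a vinylketene and so is the other.

Both the methoxy member and the isopropyl member start from a cyclobutenone, a four-membered ring with a ketone and one ring double bond, and both carry a methyl group on the ring carbon beside the carbonyl. By the labels, the ring runs C2, C8, C4, C6 and back to C2, with the carbonyl carbon at C4, the methyl on C6 and the ring double bond at C2-C8. The right-hand side of each reaction is an open chain with a ketene end at C4. The C4-C6 bond is gone. C2-C8 drops to a single bond, while C4-C8 and C2-C6 each rise to a double bond. One group is changed: methoxy in the methoxy member, isopropyl in the isopropyl member. On both sides of each reaction it stands on C2, an atom whose bonds change, and C2 is next to C6, one end of the broken bond.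

The same structures, those optimised at B3LYP-D3(BJ)/def2-SVP, are used at both levels; a reaction energy is, for both members, the difference between the reactant and the product, each at its lowest located minimum, left-hand side subtracted from right-hand side; gas phase and electronic energy are common to the four reaction energies; a difference of 1.0 kcal/mol or less is too close to call; above that, the lower reaction energy is the more negative or less positive one.

For the reaction energy at B3LYP-D3(BJ)/def2-SVP the calculation returns 5.1 kcal/mol for the methoxy member and -0.5 kcal/mol for the isopropyl member, so that the isopropyl member lies 5.6 kcal/mol lower.

At ωB97M-V/def2-TZVP, 7.5 kcal/mol is computed as the reaction energy of the methoxy member, 2.5 kcal/mol as that of the isopropyl member; the isopropyl member's reaction energy is the lower of the two, by 5.0 kcal/mol.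

On paper, the isopropyl member's reaction forwards and the methoxy member's backwards add up to an exchange, whose energy is the isopropyl member's reaction energy less the methoxy member's.

Between B3LYP-D3(BJ)/def2-SVP and ωB97M-V/def2-TZVP the shifts in reaction energy are +2.4 kcal/mol for the methoxy member, +3.0 kcal/mol for the isopropyl member; that takes the difference from -5.6 kcal/mol to -5.0 kcal/mol: a change of 0.6 kcal/mol.

From 307 reactions of this class 350 pairs were formed and counted: the median sizes are 2.2 kcal/mol for the shift of a reaction energy and 0.8 kcal/mol for the change of a difference; in eight pairs out of ten the change stays at 1.4 kcal/mol or less; of 259 pairs with a lower member at B3LYP-D3(BJ)/def2-SVP, that member is still the lower at ωB97M-V/def2-TZVP in 214, the other one in none, and the call is too close in 45; this pair was itself counted.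

In the case of one more pair from this class, the difference at B3LYP-D3(BJ)/def2-SVP is kept as the estimate at ωB97M-V/def2-TZVP, with 1.4 kcal/mol either way covering eight cases out of ten; the ranking is kept in 214 of 259 ranked pairs; the 0.8 kcal/mol of a difference compares with 2.2 kcal/mol for a reaction energy on its own: at least double; whether either level is right in itself, these counts do not say.

This pair: a change of 0.6 kcal/mol in the difference, within the 1.4 kcal/mol that covers eight pairs in ten; at B3LYP-D3(BJ)/def2-SVP as at ωB97M-V/def2-TZVP, the lower reaction energy belongs to the isopropyl member.

How often such an estimate holds was counted on some computed cases of the class; for further cases it may hold less often.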